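What sits on the reacting atoms in `C/[N:7]=[N+:2](\C)[N-:9]C(=O)C(F)(F)F.N#CC[CH:8]=[CH2:3]>>C[N:7]1[N:2](C)[N:9](C(=O)C(F)(F)F)[CH2:3][C@H:8]1CC#N`: N7 carries a methyl group, N2 next to it carries a second methyl group, and N9 carries a trifluoroacetyl group, while C8 carries a cyanomethyl group and one hydrogen, and C3 is a bare methylene end. The step drawn here, read from left to right, is a 1,3-dipolar cycloaddition of an azimine to an alkene. The azimine is an open chain of three nitrogens, N7, N2 and N9. As drawn, N7 and N2 share a double bond, N2 and N9 share a single bond, N2 bears the formal positive charge and N9 the formal negative charge. The carbonyl carbon of the trifluoroacetyl group is bonded directly to N9. The other molecule is a terminal alkene with its double bond between C8 and C3, and one methylene carbon links C8 to the cyano group. Two bonds form, N7-C8 and N9-C3, so each end of the nitrogen chain gains a bond to one alkene carbon: N7 goes to the substituted carbon and N9 to the methylene end. N7-N2 drops to a single bond. C8-C3 drops to a single bond as well. The product is a saturated five-membered ring of three nitrogens and two carbons, in the order N7, N2, N9, C3, C8, and it has no formal charges. Each ring nitrogen has three single bonds, and C8 is drawn as a stereocentre. The structures are the gas-phase ones throughout, and a solvent model is laid on them in single-point calculations; all barriers rest on electronic energies from B3LYP-D3(BJ)/def2-SVP; as its zero a barrier has the separated molecules. For this step the calculation gives a barrier of 4.5 kcal/mol in the gas phase and of 8.1 kcal/mol in a conductor-like polarizable continuum model of toluene, a shift of +3.6 kcal/mol with the change of medium. Taking the 203 counted steps of the class together, the shift of the barrier has +2.3 kcal/mol as its median and +1.0 kcal/mol to +3.5 kcal/mol as the span of eight in ten; this step is one of the counted; it lies above that span. Turning to a further step of this class, to get the barrier in the conductor-like model of toluene, add 2.3 kcal/mol to the one in the gas phase, the margin being 1.3 kcal/mol, the farthest that the span runs from its median; the margin is on the shift alone, not on how true the continuum model is; more than half of the median shift is margin here (1.3 kcal/mol of 2.3 kcal/mol): the direction carries to a further step, the size much less so. On the present step 4.5 kcal/mol plus 2.3 kcal/mol comes out at 6.8 kcal/mol, while the conductor-like model of toluene gives 8.1 kcal/mol; the gap, 1.3 kcal/mol, lies inside the margin; with nothing added the gap would be 3.6 kcal/mol; a step past the span's end nearer the median may still be inside the margin, which goes by the longer side. The transition state computed for this step is the endo one. B3LYP-D3(BJ)/def2-SVP puts this step's gas-phase barrier too low: on the same geometries ωB97M-V/def2-TZVP gives 14.0 kcal/mol.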